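`CC(C)/[CH:6]=[S+:4]/[O-:2].C/[CH:5]=[CH:3]/c1ccco1`

We change one thing on the board: the group on C3 of the alkene, a methoxy group in one member and a 2-furyl group in the other. Let us write out the 2-furyl reaction, `CC(C)/[CH:6]=[S+:4]/[O-:2].C/[CH:5]=[CH:3]/c1ccco1>>CC(C)[C@@H:6]1[S:4][O:2][C@H:5](C)[C@H:3]1c1ccco1`, and beside it the methoxy reaction, `CC(C)/[CH:6]=[S+:4]/[O-:2].CO/[CH:3]=[CH:5]/C>>CO[C@H:3]1[C@H:6](C(C)C)[S:4][O:2][C@@H:5]1C`. In both, the partner is `CC(C)/[CH:6]=[S+:4]/[O-:2]`, with C6 at one end and O2 at the other. Reading the drawings, we see C6-C3 form and O2-C5 form, and a ring of five atoms closes through S4. The changed group stands directly on an atom that gains a bond. C5, the other alkene carbon, carries a methyl group in both members.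

We have some questions to put. How high is the barrier in each member? What charge sits on the reacting atoms? How evenly do the two new bonds come along, and where does the step end?

The setting, unless another is named: electronic energy, ωB97M-V/def2-TZVP//B3LYP-D3(BJ)/def2-SVP, the gas phase, with a barrier measured from the separated molecules. The members are compared by their endo transition states, and the exo ones are left out. Endo and exo go by the alkene's methyl group here, and not by its ether or aryl group. Now we put the two groups side by side on C3: from the methoxy member to the 2-furyl member the barrier in electronic energy above the separated molecules at ωB97M-V/def2-TZVP//B3LYP-D3(BJ)/def2-SVP in the gas phase goes down by 3.4 kcal/mol, from 22.2 kcal/mol to 18.8 kcal/mol.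

Let us take each transition state atom by atom. By bond order is meant the Wiberg bond order in the IAO basis, by charge the IAO charge, at B3LYP-D3(BJ)/def2-SVP. We begin at C3, the atom that bears the changed group. What charge does it hold? The charge on C3 at the transition state of the 2-furyl member, -0.19 e, is more negative than that at the transition state of the methoxy member, 0.05 e. At the other end of that new bond sit a charge of -0.28 e on C6 at the transition state of the methoxy member and a charge of -0.26 e on C6 at the transition state of the 2-furyl member. Next we walk over to C5, the neighbour of C3 and the carbon of the other new bond. There, the charge on C5 at the transition state of the methoxy member, -0.08 e, is more negative than that at the transition state of the 2-furyl member, -0.01 e. And O2, the atom bonding to C5? The charge on O2 at the transition state of the methoxy member, -0.73 e, is more negative than that at the transition state of the 2-furyl member, -0.70 e.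

How far have the two new bonds come? The mean share of their change in bond order that the two forming bonds have made at the transition state of the methoxy member, 39%, and that at the transition state of the 2-furyl member, 36%, are about the same, and the transition state is early in both members. How evenly do they change? The synchronicity at the transition state of the methoxy member, 0.83, is smaller than that at the transition state of the 2-furyl member, 0.97. Within the 2-furyl member, which new bond is further along? O2-C5 and C6-C3 are about equally far along at the transition state of the 2-furyl member. Where does the step end, once the ring has closed? The reaction energy in electronic energy between the separate, relaxed molecules of the two sides at ωB97M-V/def2-TZVP//B3LYP-D3(BJ)/def2-SVP in the gas phase for the methoxy member, -35.4 kcal/mol, and that for the 2-furyl member, -35.6 kcal/mol, are about the same.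

One more pair of barriers belongs on the board: the barrier in electronic energy above the separated molecules at B3LYP-D3(BJ)/def2-SVP in the gas phase for the 2-furyl member, 7.8 kcal/mol, is lower than that for the methoxy member, 10.4 kcal/mol.

Does the charge on C5 at the transition state go along with the barrier here?

In this pair the lower barrier in electronic energy above the separated molecules at ωB97M-V/def2-TZVP//B3LYP-D3(BJ)/def2-SVP in the gas phase goes with the less negative charge on C5 at the transition state.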